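At the reactant end of the path lies a six-membered ring, and the whole step is drawn as `N#Cc1ccc([C@@H:7]2[CH:9]=[CH:1][CH2:3][S@:2](=O)[O:8]2)cc1>>N#Cc1ccc(/[CH:7]=[CH:9]\[CH:1]=[CH2:3])cc1.O=[S:2]=[O:8]`. The ring can be read off atom by atom. C7 carries one hydrogen and a phenyl ring with a cyano group at the para position, and it is bonded to O8 and C9. C9 and C1 share the ring's one carbon-carbon double bond. C1 is joined to the methylene carbon C3, and C3 is bonded to S2. S2 carries a doubly bonded oxygen outside the ring and is singly bonded to O8, and O8 links S2 back to C7. C7 and S2 are both drawn as stereocentres. On the right of the arrow stand two molecules, the open-chain diene `C=C/C=C\c1ccc(C#N)cc1` and `O=S=O`.

As drawn, from left to right, this step is a retro-hetero-Diels-Alder loss of sulfur dioxide from a sultine to a diene.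

Setting the two sides against each other gives the list of changes. Two ring bonds must break, C3-S2 and C7-O8, and this cuts the ring into a chain of four carbons and a fragment holding the sulfur with both its oxygens. The other four ring bonds change order as drawn: C3-C1 rises to a double bond, C9-C7 rises to a double bond, C1-C9 drops to a single bond, and O8-S2 rises to a double bond. All six bonds of the ring are thus involved, while the aryl group and the cyano group stay as drawn. No bond appears between atoms that were unconnected on the left.

Several questions remain open. How high is the climb? Where on the path does the transition state lie? Does the path pass through an intermediate? How far apart in energy are its two ends?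

What follows is electronic energy at B3LYP-D3(BJ)/def2-SVP in the gas phase wherever nothing else is named, with each barrier counted from the minimum at the reactant end of the path. By bond order is meant the Wiberg bond order in the IAO basis.

The atoms to watch are those of the two bonds that must break. 1% into the stretch of the path in which the bonds change, the electronic energy at B3LYP-D3(BJ)/def2-SVP in the gas phase stands at 2.7 kcal/mol above the minimum at the reactant end of the path; C3-S2 is 1.98 Å long (bond order 0.76), C7-O8 is 1.48 Å long (0.88).

The next thing to locate is the saddle point. Where on the path does it stand? The transition state lies at 41% of the stretch of the path in which the bonds change, and judged by how far the bond changes have come, the transition state is central. At this saddle point the reacting atoms form a ring of six atoms, and its shape is exo. How high does it stand? The climb to it comes out as an 18.3 kcal/mol barrier in electronic energy above the minimum at the reactant end of the path at B3LYP-D3(BJ)/def2-SVP in the gas phase. Beside it stands a 24.4 kcal/mol barrier in electronic energy above the minimum at the reactant end of the path at ωB97M-V/def2-TZVP//B3LYP-D3(BJ)/def2-SVP in the gas phase.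

Is there an intermediate on the way? The path runs in one stage. Each breaking bond also has its own midpoint of change on this stretch: C3-S2 reaches half of its change at 41% of the stretch of the path in which the bonds change, and C7-O8 reaches half of its change at 35% of that stretch.

Further along the stretch, the same two bonds are the ones to read.

50% into the stretch of the path in which the bonds change, the electronic energy at B3LYP-D3(BJ)/def2-SVP in the gas phase stands at 17.5 kcal/mol above the minimum at the reactant end of the path; C3-S2 is 2.35 Å long (bond order 0.34), C7-O8 is 2.09 Å long (0.26). At 50% of that stretch the path is not yet at its end: the energy there lies 12.0 kcal/mol above the minimum at the product end of the path. The calculation gives a reaction energy of 5.5 kcal/mol in electronic energy between the minima at the two ends of the path at B3LYP-D3(BJ)/def2-SVP in the gas phase.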